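Which bonds have to be made and broken in `CN(C)[c:2]1ccc[c:4]([O:1][CH2:5][CH:3]=[CH2:7])[cH:10]1>>CN(C)[C:2]1=CC=C[C:4](=[O:1])[C@H:10]1[CH2:7][CH:3]=[CH2:5]`? C10-C7 forms and O1-C5 breaks.

As drawn, from left to right, this step is a Claisen-type [3,3]-sigmatropic rearrangement of an allyl vinyl or allyl aryl ether, sulfide or amine.

What does the reactant carry at its reacting atoms? It is an ether of a benzene ring. O1 stands on the ring carbon C4 and bears the allyl chain, with C5 bound to O1, then C3, then C7 as the terminal methylene. C10 is the ring carbon between C4 and C2, and it bears one hydrogen. C2 bears the dimethylamino group.

Which drawn bonds change their order? C4-O1 rises to a double bond, and C5-C3 rises to a double bond. C3-C7, C10-C4 and C2-C10 each drop to a single bond.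

What is new in the product? The six-membered carbon ring is now a ketone, with its carbonyl carbon at C4. C10 is a saturated ring carbon bearing its hydrogen and the allyl chain through C7, and C5 is the new terminal methylene.

Which atoms make up the ring at the saddle point? O1, C5, C3, C7, C10 and C4 form a ring of six atoms with a chair shape, and C2 lies outside it.

The two barriers are taken from the reactant at its lowest located minimum; one level serves throughout, B3LYP-D3(BJ)/def2-SVP in the gas phase, for geometries and harmonic frequencies too; in this class one molecule passes through the saddle point.

To the electronic barrier is added the change in zero-point energy, the energy that a molecule's vibrations keep even at absolute zero.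

This step's barrier is 32.3 kcal/mol in electronic energy and 31.1 kcal/mol with zero-point energy: a correction of -1.2 kcal/mol.

2,211 steps counted for the class: a median correction of -1.4 kcal/mol, four in five between -1.8 kcal/mol and -0.9 kcal/mol; this step's correction lies inside that range.

An estimate for a further step of the class: its electronic barrier with 1.4 kcal/mol taken off, give or take 0.5 kcal/mol; at least four counted steps in five bear that out.

Checked on this step itself: 30.9 kcal/mol from the rule, 31.1 kcal/mol from the calculation, a distance of 0.2 kcal/mol, inside the margin.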